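On the left stands `C[CH:1]=[N+:5]=[N-:9]`, in which C1 carries a methyl group and a hydrogen and is bonded to the two-nitrogen chain N5 and N9. Its partner is `[CH:8]#[C:6]B(OC)OC`, where the alkyne carbon C6 carries a boron atom with two methoxy groups and the other alkyne carbon, C8, carries a hydrogen.

As drawn, from left to right, this step is a 1,3-dipolar cycloaddition of a diazo compound to an alkyne.

Two bonds form: C1-C6 and N9-C8. C1-N5 drops to a single bond. C6-C8, drawn as a triple bond in the alkyne, is a double bond in the ring. The product `COB(OC)C1=CN=N[C@@H]1C` has a five-membered ring made of three carbons and two nitrogens, with the boron group still on its carbon and the methyl group on another.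

When a colleague hands me a barrier for a step like this, I ask what the number stands on before I plan anything around it. How high is the climb to the saddle point? How far does that figure move when the same structures are handed to another level of theory? And what does a solvent around the molecules do to it?

What follows is electronic energy at ωB97M-V/def2-TZVP on geometries from B3LYP-D3(BJ)/def2-SVP in the gas phase wherever nothing else is named, with each barrier counted from the complex of the two partners. On that footing, the calculation finds a 17.5 kcal/mol barrier in electronic energy above the complex of the two partners at ωB97M-V/def2-TZVP//B3LYP-D3(BJ)/def2-SVP in the gas phase.

That is one quotable figure for this saddle point, and there are others beside it. Keeping the structures of the saddle point and of the minima on both sides as B3LYP-D3(BJ)/def2-SVP gave them, the barrier in electronic energy above the complex of the two partners in the gas phase is 15.7 kcal/mol at B3LYP-D3(BJ)/def2-SVP, 18.0 kcal/mol at M06-2X/6-311+G(d,p), 17.2 kcal/mol at M06-2X/6-31G(d), 18.9 kcal/mol at M06-2X/def2-TZVP and 17.5 kcal/mol at ωB97M-V/def2-TZVP.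

Each of these figures can also be read as a step away from the level that produced the structures, and I like to see those steps one at a time. To begin with, going from B3LYP-D3(BJ)/def2-SVP to M06-2X/6-31G(d)//B3LYP-D3(BJ)/def2-SVP, in electronic energy in the gas phase, raises the barrier, counted from the complex of the two partners, by 1.5 kcal/mol. Next, going from B3LYP-D3(BJ)/def2-SVP to M06-2X/6-311+G(d,p)//B3LYP-D3(BJ)/def2-SVP, in electronic energy in the gas phase, raises the barrier, counted from the complex of the two partners, by 2.3 kcal/mol. The third step is this: going from B3LYP-D3(BJ)/def2-SVP to M06-2X/def2-TZVP//B3LYP-D3(BJ)/def2-SVP, in electronic energy in the gas phase, raises the barrier, counted from the complex of the two partners, by 3.2 kcal/mol.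

That leaves the surroundings of the molecules, the last thing to look at. Two liquids were tried, each with two continuum models. Going from the gas phase to a conductor-like polarizable continuum model of acetonitrile at B3LYP-D3(BJ)/def2-SVP, in electronic energy, moves the barrier, counted from the complex of the two partners, by 0.2 kcal/mol, which counts as about the same, and going from the gas phase to the SMD (solvation model based on density) continuum model of acetonitrile at B3LYP-D3(BJ)/def2-SVP, in electronic energy, moves the barrier, counted from the complex of the two partners, by 0.3 kcal/mol, which counts as about the same.

Now the second bottle on the shelf. Going from the gas phase to a conductor-like polarizable continuum model of toluene at B3LYP-D3(BJ)/def2-SVP, in electronic energy, moves the barrier, counted from the complex of the two partners, by 0.1 kcal/mol, which counts as about the same, and going from the gas phase to the SMD (solvation model based on density) continuum model of toluene at B3LYP-D3(BJ)/def2-SVP, in electronic energy, moves the barrier, counted from the complex of the two partners, by 0.3 kcal/mol, which counts as about the same.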